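The groups can be read straight off the drawing: `[CH:5]#[N+:4][NH-:8].c1cncc([C:2]#[CH:1])c1>>c1cncc(-[c:2]2[nH:8][n:4][cH:5][cH:1]2)c1`. The step drawn here, read from left to right, is a 1,3-dipolar cycloaddition of a nitrile imine to an alkyne.

The nitrile imine `[CH:5]#[N+:4][NH-:8]` carries no carbon group at either end. C5 bears one hydrogen, and N8 bears one hydrogen and the formal negative charge. N4, between them, bears the formal positive charge and no hydrogen. C5 is drawn triple-bonded to N4, and N4 is drawn single-bonded to N8.

The alkyne `c1cncc([C:2]#[CH:1])c1` has two unlike ends. C1 is the terminal carbon and bears one hydrogen. C2 bears no hydrogen and holds a pyridine ring, attached through a ring carbon. One further ring carbon lies between that attachment point and the ring nitrogen. The pyridine ring therefore sits directly on a reacting atom, while its ring nitrogen lies outside the bonds that change.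

Two bonds form between the molecules. C5-C1 joins the carbon end of the nitrile imine to the terminal carbon of the alkyne. N8-C2 joins the nitrogen end, with its hydrogen, to the alkyne carbon that holds the pyridine ring. C5-N4 and C1-C2 are drawn as triple bonds in the reactants and as ring bonds in the product. N4 and N8 remain neighbours.

The product `c1cncc(-[c:2]2[cH:1][cH:5][n:4][nH:8]2)c1` holds a new pyrazole ring, closed by those two new bonds. The pyridine ring stands on C2, C1 and C5 bear one hydrogen each, N8 bears its hydrogen, N4 bears none, and the formal charges are gone.

B3LYP-D3(BJ)/def2-SVP, gas phase, for energies, geometries and harmonic frequencies alike; in this class two molecules meet at the saddle point, and both barriers count from the separated molecules. The energy that vibrations keep at absolute zero, the zero-point energy, differs between starting point and saddle point: that difference is added. The barrier goes from 4.9 kcal/mol in electronic energy to 5.8 kcal/mol with zero-point energy: by +0.9 kcal/mol. In the 108 reactions counted for this class the median correction is +0.8 kcal/mol, four in five from +0.5 kcal/mol to +1.1 kcal/mol. What to try on a further reaction of the class: add 0.8 kcal/mol, allow a margin of 0.3 kcal/mol; at least four cases in five stayed inside that. Here: 4.9 kcal/mol plus 0.8 kcal/mol makes 5.7 kcal/mol, against 5.8 kcal/mol computed: 0.1 kcal/mol apart, inside the margin.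

How often such an estimate holds was counted on some computed cases of the class; for further cases it may hold less often.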